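Start by reading the groups off the two molecules in this reaction: `O=[C:8]=[CH:2]Br.COC(=O)[CH:1]=[O:7]>>COC(=O)[C@@H:1]1[C@@H:2](Br)[C:8](=O)[O:7]1`. What stands on the reacting atoms? On the left you have a ketene. Its terminal carbon, C2, bears a bromine atom and a hydrogen, and it is double-bonded to C8, the central carbon of the ketene. C8 bears no substituent of its own: besides C2, its one partner is an oxygen atom, joined by a double bond. The second molecule is methyl glyoxylate. Its reacting carbon, C1, bears a hydrogen and is double-bonded to O7. Next to C1 stands the ester group, attached through its carbonyl carbon and ending in a methoxy group.

As drawn, from left to right, this step is a [2+2] cycloaddition of a ketene with a carbonyl compound to a beta-lactone.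

So which atoms meet? C2, the carbon with the bromine, meets C1, the carbon with the ester group. C2-C1 forms. C8, the central carbon of the ketene, meets O7, the oxygen of the aldehyde end. C8-O7 forms. That makes two new bonds, each joining one atom of the ketene to one atom of the other molecule.

What happens to the double bonds between those atoms? C2-C8 drops to a single bond, and C1-O7 drops to a single bond. Does any bond break outright? In the drawing, none does: all four atoms stay joined to their old neighbours.

Now walk round the product. You go from C1 to C2, from C2 to C8, from C8 to O7, and from O7 to C1. That is a ring of four atoms, with O7 as its one oxygen. What does each ring atom carry? C1 has its hydrogen and the ester group. C2 has its hydrogen and the bromine atom, so bromine and ester group stand on neighbouring ring carbons. C8 has kept the double bond to its outer oxygen, and it is now the carbonyl carbon of the ring. C1 and C2 each hold four different substituents in the product, and the drawing gives a defined configuration at both.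

Counted from the complex of the two partners, the energies are electronic, at B3LYP-D3(BJ)/def2-SVP in the gas phase; how far a bond has come is measured by the share made of its change in Wiberg bond order from end to end of the path. This step's barrier is 20.7 kcal/mol and its reaction energy -30.6 kcal/mol. At the saddle point C2-C1 measures 2.29 Å (bond order 0.29) and C8-O7 measures 1.85 Å (bond order 0.37). 33%: so far, on the mean, the two forming bonds have come at the saddle point; over 342 steps of the class, computed alike, the median is 34%, and the middle eight tenths run from 29% to 41%: this step lies inside that span. Halved at the median of their reaction energies, -30.7 kcal/mol, these steps show a median of 32% at the saddle points of the more downhill half and of 36% in the other half: 4 points apart, the more downhill half the less far along, but step by step the tie is weak (a correlation of +0.33 between reaction energy and progress; under +0.50): in this class the two halves do not part clearly; this step is of the less downhill half. Beside two other classes computed alike, from the most downhill on, each with its median reaction energy and the median of how far the bonds have come at its saddle points: 3,848 steps of the kind a Diels-Alder reaction: -34.9 kcal/mol, 35%; this step's own class, 342 steps: -30.7 kcal/mol, 34%; 333 steps of the kind a cheletropic loss of carbon monoxide from a cyclic ketone to a diene: +28.4 kcal/mol, 58%. In this step's class the bonds have come within 7 points of the class's median in eight of ten or more of the steps: so much to allow for on a next step of the class.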